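The forecaster's first thought on seeing the structures was that the four reacting atoms would have to close a tight ring. Look at what you are given. One reactant is `C[C:6]#[N:4]`, the other is `[H]/N=[C:1](\C)[O:5]C`, and the product is `[H]/N=[C:1](C)\[C:6](C)=[N:4]/[O:5]C`. Read the labels: C1 carries the methoxy oxygen O5 in the reactant, and in the product O5 sits on N4. Between the two drawings C1-C6 forms, O5-N4 forms and C1-O5 breaks. The reacting atoms C1, O5, N4 and C6 form a ring of four atoms at the transition state.

What did the forecaster make of that ring? The forecaster reasoned that a four-centre exchange of this kind would have poor orbital overlap. It reasoned that the carbon-oxygen bond to be broken should be a strong one, reinforced by conjugation of the methoxy lone pair with the imine. The forecaster argued that the polarity would be mismatched as well: an electron-rich oxygen would have to bond to an electron-rich nitrogen that carries a lone pair, while one electrophilic carbon would have to bond to another. The forecaster thought that the methyl groups would offer only a weak donor effect and should relieve none of this. From all this the forecaster expected a very high barrier.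

And the geometry? The forecaster pictured the methoxy group migrating toward N4, with C1-O5 expected to be largely broken at the saddle point. The forecaster reasoned that the nitrile would have to bend strongly before the oxygen could reach N4, so that C1-C6 should be well advanced but still longer than a single bond between two trigonal carbons. With the carbon-carbon bond expected to be largely made and the carbon-oxygen bond expected to be heavily stretched, the forecaster judged that the transition state would be late.

The energies are electronic energies at B3LYP-D3/TZVP in the gas phase, each side as the set optimised it, each molecule on its own: the energies and the saddle point come from the RGD1 data set, which assigned the saddle point to this reaction with a trained classifier and reports no path followed from it at a DFT level. Ours are the bond orders (Wiberg, IAO basis) and the IAO charges, at B3LYP-D3(BJ)/def2-SVP on the set's geometries.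

Take the geometry of the four-membered ring one bond at a time. The optimised saddle point has C1-C6 measuring 1.70 Å at the transition state. On that carbon-carbon distance, the forecast of 1.75 Å for C1-C6 was 0.05 Å too long, which counts as a hit. Now turn to the bond that breaks. In the same structure you find C1-O5 measuring 1.77 Å. The forecast of 2.10 Å for C1-O5 was 0.33 Å too long. The remaining side of the ring that forms or breaks is the new contact between oxygen and nitrogen, and the calculation places O5-N4 measuring 2.00 Å.

How far has each bond come? Lengths of different kinds of bond are awkward to set side by side, and the bond orders give a common scale. In these terms C1-C6 stands at 67% of its change in bond order, and O5-N4 stands at 40% of its change in bond order. For the two forming bonds, C1-C6 is further along than O5-N4 at the transition state. For the breaking bond, C1-O5 stands at 53% of its change in bond order at the transition state. The nitrile bond belongs in this picture too, and you read C6-N4 with a bond order of 2.17. Over the set, the three forming and breaking bonds have made 53% of their change in bond order on average. Where does that put the saddle point between the two sides? The blind forecast that the transition state would be late does not hold: the saddle point is central.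

Now the energies. How does the product stand against the reactants? The computed answer is a 31.9 kcal/mol reaction energy. For the way back you have a 55.4 kcal/mol reverse barrier above the product. How high is the climb in the forward direction? It comes out as a barrier of 87.3 kcal/mol above the separate reactants. As to this height, the blind forecast of 88.0 kcal/mol for the barrier was 0.7 kcal/mol too high, which counts as a hit.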